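`CO[C:1]1=[N:3][C@H:6](C2OCCO2)[CH2:5]1>>CO[C:1](/[N:3]=[CH:6]/C1OCCO1)=[CH2:5]`

`CCO[C@H:6]1[CH2:5][C:1](OC)=[N:3]1>>CCO/[CH:6]=[N:3]/[C:1](OC)=[CH2:5]`

Taken from left to right as drawn, the one reaction is a four-electron ring opening of a 1-azetine and so is the other.

In both the 1,3-dioxolan-2-yl member and the ethoxy member, the left-hand side is a four-membered ring of C1, N3, C6 and C5, in which C1 carries a methoxy group and is double-bonded to N3, and C5 is a methylene carbon. The right-hand side of each member is an open chain that runs from C5, now a methylene end, through C1 and N3 to C6. The C5-C6 bond breaks, which opens the four-membered ring. C5-C1 rises to a double bond, and N3-C6 rises to a double bond. C1-N3 drops to a single bond. The one group that is changed stands on C6. The 1,3-dioxolan-2-yl member has there a five-membered ring with two oxygen atoms, joined to C6 through the carbon between those oxygens; the ethoxy member has an ethoxy group, joined to C6 through its oxygen. C6 is an atom whose bonds change, and the group sits directly on it on both sides: on the left on a ring carbon bonded to N3 and C5, on the right on the carbon end of the N3-C6 double bond.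

For both members the reaction energy is taken between the reactant and the product, each at its lowest located minimum, right-hand side less left-hand side; a difference of 1.0 kcal/mol or less is too close to call; above that, the lower reaction energy is the more negative or less positive one; the structures of reactants and products were optimised once, at B3LYP-D3(BJ)/def2-SVP, and both levels use them; only the level changes; the reaction energies stay electronic and in the gas phase.

At M06-2X/def2-TZVP, 7.0 kcal/mol is computed as the reaction energy of the 1,3-dioxolan-2-yl member, -7.0 kcal/mol as that of the ethoxy member; the difference comes to 14.0 kcal/mol, and the lower value belongs to the ethoxy member.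

The 1,3-dioxolan-2-yl member's reaction energy at ωB97M-V/def2-TZVP amounts to 9.1 kcal/mol, the ethoxy member's to -4.7 kcal/mol: a difference of 13.8 kcal/mol, and the ethoxy member lies lower.

Run the ethoxy member's reaction forwards and the 1,3-dioxolan-2-yl member's backwards, on paper: the energy of that exchange is the ethoxy member's reaction energy less the 1,3-dioxolan-2-yl member's.

On going from M06-2X/def2-TZVP to ωB97M-V/def2-TZVP the reaction energy of the 1,3-dioxolan-2-yl member shifts by +2.1 kcal/mol, the one of the ethoxy member by +2.3 kcal/mol; with its sign, the difference is -14.0 kcal/mol before and -13.8 kcal/mol after the change, 0.2 kcal/mol apart.

The count for this class covers 399 pairs built from 336 reactions: 0.2 kcal/mol is the median size of a difference's change, 2.1 kcal/mol that of a reaction energy's shift; in eight pairs out of ten the change is 0.6 kcal/mol or less; a lower member can be named at M06-2X/def2-TZVP in 296 pairs: at ωB97M-V/def2-TZVP the same member is lower in 273, the other in none, and the call is too close in 23; this pair was itself counted.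

If the pair is a new one of this class, take the difference at ωB97M-V/def2-TZVP to be its value at M06-2X/def2-TZVP: within 0.6 kcal/mol of that value eight times out of ten; in 273 of the 296 ranked pairs the lower member stays the same; one reaction energy alone shifts by 2.1 kcal/mol in the median, at least double the 0.2 kcal/mol of a difference; the counts compare one setting with the other and give no verdict on either level.

This pair: a change of 0.2 kcal/mol in the difference, within the 0.6 kcal/mol that covers eight pairs in ten; at M06-2X/def2-TZVP as at ωB97M-V/def2-TZVP, the lower reaction energy belongs to the ethoxy member.

How often such an estimate holds was counted on some computed cases of the class; for further cases it may hold less often.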